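`[CH:9]#[N+:2][O-:6].C[CH:1]=[O:5]`

We begin with what stays the same. In both reactions the aldehyde `C[CH:1]=[O:5]` meets a chain of three atoms, C9, N2 and O6; C9-O5 and O6-C1 form, O5-C1 drops to a single bond, C9-N2 drops from a triple to a double bond, and a five-membered ring closes. Let us put both on the board, the hydrogen member as `[CH:9]#[N+:2][O-:6].C[CH:1]=[O:5]>>C[C@@H:1]1[O:6][N:2]=[CH:9][O:5]1` and the bromo member as `Br[C:9]#[N+:2][O-:6].C[CH:1]=[O:5]>>C[C@@H:1]1[O:6][N:2]=[C:9](Br)[O:5]1`. One thing differs: the group on C9, a hydrogen atom in `[CH:9]#[N+:2][O-:6]` and a bromine atom in `[O-:6][N+:2]#[C:9]Br`. C9 is the carbon that bonds to O5, and the varied group stands on this reacting atom itself; O6 sits at the other end of the chain. What does this one change do to the barrier? At the transition state, what becomes of the bond that C9 makes, and what of the bond at the other end of the chain?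

Let us take the barrier now. Here the level is ωB97M-V/def2-TZVP//B3LYP-D3(BJ)/def2-SVP in the gas phase, energies are told in electronic energy and a barrier is measured from the separated molecules, save where something else is named. In the calculation, going from the hydrogen member to the bromo member lowers the barrier in electronic energy above the separated molecules at ωB97M-V/def2-TZVP//B3LYP-D3(BJ)/def2-SVP in the gas phase by 3.9 kcal/mol, from 14.9 kcal/mol to 11.0 kcal/mol.

Now we look at the transition states, and at how the two new bonds stand in each. Bond orders are Wiberg bond orders in the IAO basis, at B3LYP-D3(BJ)/def2-SVP. Our attention goes to C9-O5, the bond made by the carbon that carries the change. C9-O5 at the transition state of the hydrogen member, 1.94 Å, is shorter than that bond at the transition state of the bromo member, 1.98 Å. Then we walk to the other end of the chain, to O6-C1. How far has each new bond come in its change of bond order? The two members are about the same in the O6-C1 distance, the share of its change in bond order that C9-O5 has made and the share of its change in bond order that O6-C1 has made, all at the transition state.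

Inside each member, how do the two new bonds stand against each other? O6-C1 at the transition state of the hydrogen member, 2.16 Å, is longer than C9-O5, 1.94 Å, and C9-O5 and O6-C1 are about equally far along at the transition state of the hydrogen member. On the other side of the board, O6-C1 at the transition state of the bromo member, 2.14 Å, is longer than C9-O5, 1.98 Å, and at the transition state of the bromo member, O6-C1 and C9-O5 are about equally far along.

Where on the computed path do these saddle points stand? The transition state is early in both members. And where does each step end, once the ring is closed? The reaction energy in electronic energy between the separate, relaxed molecules of the two sides at ωB97M-V/def2-TZVP//B3LYP-D3(BJ)/def2-SVP in the gas phase for the bromo member, -45.6 kcal/mol, is lower than that for the hydrogen member, -39.8 kcal/mol. One last look at the two barriers: the barrier in electronic energy above the separated molecules at B3LYP-D3(BJ)/def2-SVP in the gas phase for the bromo member, 9.3 kcal/mol, is lower than that for the hydrogen member, 13.1 kcal/mol.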